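`C/[N:2]=[N+:7](\C)[N-:9]C.C[Se][CH:6]=[CH2:4]`

Two new bonds have to be made, N2-C4 and N9-C6, and none has to be broken outright, in `C/[N:2]=[N+:7](\C)[N-:9]C.C[Se][CH:6]=[CH2:4]>>C[Se][C@H:6]1[N:9](C)[N:7](C)[N:2](C)[CH2:4]1`. As drawn, from left to right, this step is a 1,3-dipolar cycloaddition of an azimine to an alkene.

What is the azimine? `C/[N:2]=[N+:7](\C)[N-:9]C` is an open chain of three nitrogens, N2, N7 and N9, and each of the three carries one methyl group. N2 is joined to N7 by a double bond, and N7 is joined to N9 by a single bond. As drawn, the formal positive charge stands on the central N7 and the formal negative charge on the terminal N9, while N2 is uncharged.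

What is the alkene? `C[Se][CH:6]=[CH2:4]` has its double bond between C4 and C6. C4 is a methylene end, with two hydrogens. C6 carries one hydrogen and a selenium atom, and that selenium carries a methyl group.

Which end meets which? N2 bonds to the methylene end C4, and N9 bonds to C6, the carbon that bears selenium. The selenium and the methyl groups stay where they are drawn, and no bond to them changes.

What becomes of the double bonds? N2-N7 drops to a single bond, and C4-C6 drops to a single bond.

What is new in the product? A saturated ring of five atoms now stands there, made of three nitrogens in a row and two carbons. The formal charges are gone, and C6 is a stereocentre as drawn, bearing selenium, hydrogen, N9 and C4.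

Barriers from the separated molecules, in electronic energy, in the gas phase, on geometries optimised at B3LYP-D3(BJ)/def2-SVP. This step's barrier reads 18.6 kcal/mol at M06-2X/def2-TZVP and 18.2 kcal/mol at ωB97M-V/def2-TZVP, a move by -0.4 kcal/mol. That move has a median of -0.6 kcal/mol in its class (162 steps computed alike) and runs from -1.4 kcal/mol to +0.2 kcal/mol in eight of ten: this step lies inside that span. A next step of this class computed alike: its barrier at M06-2X/def2-TZVP plus the class's median, give or take 0.8 kcal/mol, is what to expect at ωB97M-V/def2-TZVP: it held in eight of ten or more of these steps. For this step the sum is 18.0 kcal/mol and the barrier at ωB97M-V/def2-TZVP 18.2 kcal/mol: 0.2 kcal/mol apart, within the allowance; taken as it is, the barrier at M06-2X/def2-TZVP misses that at ωB97M-V/def2-TZVP by 0.4 kcal/mol; this step is one of the 162 steps counted.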